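Note to self, for rereading later. The forecaster saw the two structures, the bonds that change, the level and the medium, and nothing of the calculation's energies, lengths or charges. Those come in further down. Structures come first.

The step as drawn: `C[C:1](C)=[CH:2][N+](=O)[O-].CC(C)[C:8](=[O:6])[O:4][OH:3]>>C[C:1]1(C)[C@@H:2]([N+](=O)[O-])[O:3]1.CC(C)[C:8]([OH:6])=[O:4]`. As drawn, from left to right, this step is an epoxidation of an alkene by a peracid (the Prilezhaev reaction). Partner A is `C[C:1](C)=[CH:2][N+](=O)[O-]`, which bears C1 and C2, and partner B is `CC(C)[C:8](=[O:6])[O:4][OH:3]`, which bears O3, O4, O6, H3 and C8.

Reading the drawing: in partner A the double bond joins C1 and C2. C1 carries two methyl groups, and C2 carries the nitro group and one hydrogen. In partner B an isopropyl group stands on C8. C8 has the carbonyl oxygen O6 and a single bond to O4, and O4 is joined to O3, which holds H3. Going left to right, C1-O3 and C2-O3 form, H3-O6 forms, and O3-H3 and O3-O4 break. In the drawing O4-C8 rises to a double bond, C8-O6 drops to a single bond and C1-C2 drops to a single bond. One product is a three-membered ring with one oxygen in it. The other carries the former H3 on O6.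

Now the forecaster's line of thought. The forecaster reasoned that the nitro group on C2 drains electron density from the double bond. The forecaster concluded that the alkene would be a poor nucleophile toward the electrophilic oxygen, and it expected a barrier raised by that. The forecaster thought that C1 could best carry developing positive character, so O3 should bond tighter to C1 than to C2, but this reasoning runs the usual rule backwards: an electrophile normally bonds more loosely to the carbon that best carries the positive character. The forecaster pictured a short C1-O3 contact. The proton transfer should trail, with H3 still mostly on O3 and H3-O6 only partly made. The forecaster argued that the stretched O3-O4 bond should balance against the unfinished proton transfer and carbon-oxygen bond formation. The forecaster concluded that the transition state would be central.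

Now the calculation. The path runs in one stage. The reaction coordinate belongs to a single imaginary frequency of 460i cm-1.

Next, the height of the step. The level is ωB97M-V/def2-TZVP//B3LYP-D3(BJ)/def2-SVP in the gas phase and the energies are given in free energy (low modes after Grimme, 1 atm), unless something else is named; a barrier is counted from the complex of the two partners. The calculation gives a barrier in free energy (low modes after Grimme, 1 atm) above the complex of the two partners at ωB97M-V/def2-TZVP//B3LYP-D3(BJ)/def2-SVP in the gas phase that comes to 32.8 kcal/mol. The blind forecast of 24.0 kcal/mol for the barrier in free energy (low modes after Grimme, 1 atm) above the complex of the two partners at ωB97M-V/def2-TZVP//B3LYP-D3(BJ)/def2-SVP in the gas phase was 8.8 kcal/mol too low. The step as a whole carries a reaction energy in free energy (low modes after Grimme, 1 atm) between the minima at the two ends of the path at ωB97M-V/def2-TZVP//B3LYP-D3(BJ)/def2-SVP in the gas phase that comes to -52.3 kcal/mol.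

On to the geometry, with the oxygen going onto the alkene. The optimised structure has a C1-O3 distance of 1.94 Å at the transition state. The forecast of 2.02 Å for C1-O3 was 0.08 Å too long, which counts as a hit. For the other carbon, C2-O3 at the transition state, 2.05 Å, is longer than C1-O3, 1.94 Å. The closed ring has a C1-O3 distance of 1.46 Å at the product end of the path.

Then the proton's new contact, where the structure shows an H3-O6 distance of 1.54 Å at the transition state. The forecast of 1.42 Å for H3-O6 was 0.12 Å too short. For H3 on its old oxygen, the path has an O3-H3 distance of 0.99 Å at the reactant end of the path and an O3-H3 distance of 1.03 Å at the transition state. The peroxide link comes with an O3-O4 distance of 1.43 Å at the reactant end of the path and an O3-O4 distance of 1.87 Å at the transition state.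

Now the electrons. Charges are IAO charges and bond orders are Wiberg bond orders in the IAO basis, at B3LYP-D3(BJ)/def2-SVP. Around C8 the computed structure holds O4-C8 with a bond order of 1.35 at the transition state and C8-O6 with a bond order of 1.54. Charge moves between the partners: partner A has given up 0.29 e of charge at the transition state, and partner B has taken up 0.29 e of charge at the transition state. The atom to watch on the acid side is O4, with O4 with a charge of -0.16 e at the reactant end of the path, against O4 with a charge of -0.33 e at the transition state. On the frontier orbitals, the gap from the HOMO of partner A to the LUMO of partner B at B3LYP-D3(BJ)/def2-SVP, 7.4 eV, is larger than the gap from the HOMO of partner B to the LUMO of partner A at B3LYP-D3(BJ)/def2-SVP, 5.5 eV.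

Where on the path does the saddle point lie? Each drawn bond gets its own entry here. O3-O4 has covered 50% of the way to its product bond order at the transition state, while C1-O3 has covered 41% of the way to its product bond order. C2-O3 has covered 34% of the way to its product bond order, and H3-O6 has covered 22% of the way to its product bond order. O3-H3 has covered 14% of the way to its product bond order. The several forming and breaking bonds have made 32% of their change in bond order on average. The blind forecast that the transition state would be central does not hold: the transition state is early.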